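How high is the barrier of this step, and what do I allow for on a next step of its kind?

Let us take it slowly, beginning with what sits on the reacting atoms in the drawn reaction: `COc1cccc([C:6]2=[CH:1][C@@H:2]3O[C@H:4]2[CH:7]=[CH:3]3)c1>>COc1cccc(-[c:6]2[cH:1][cH:2]o[cH:4]2)c1.[CH:3]#[CH:7]`. As drawn, from left to right, this step is a retro-Diels-Alder loss of an alkyne from a 7-oxanorbornadiene to a furan.

The reactant is a bicycle in which a single oxygen atom bridges two ring-junction carbons, C2 and C4. Each of these two carbons bears one hydrogen. Two unsaturated bridges also link them. One passes through C1 and C6, which share a double bond. C1 bears a hydrogen, and C6 bears the one substituent of the bicycle, a phenyl ring with a methoxy group meta to the point of attachment. C6 is bonded to C4, and C1 is bonded to C2, so the substituted carbon neighbours C4. The other bridge passes through C3 and C7, which also share a double bond, and each of these two carbons bears one hydrogen and nothing else.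

Now the changes. Two bonds break: C2-C3 and C4-C7. These are the two single bonds that tie the unsubstituted bridge to the ring-junction carbons. That bridge leaves as the alkyne, and C7-C3 rises to a triple bond. In the other product, C2-C1 rises to a double bond, C6-C4 rises to a double bond, and C1-C6 drops to a single bond. The new furan ring has C2 and C4 on the oxygen, each still with its hydrogen, and the methoxyphenyl group on C6.

Counted from the reactant at its lowest located minimum: electronic energies, gas phase, geometries from B3LYP-D3(BJ)/def2-SVP throughout. This step's barrier reads 38.4 kcal/mol at M06-2X/def2-TZVP and 41.9 kcal/mol at ωB97M-V/def2-TZVP, a move by +3.5 kcal/mol. Over 153 steps of the class, computed alike, that change has a median of +3.8 kcal/mol; its middle eight tenths run from +3.4 kcal/mol to +4.3 kcal/mol: this step lies inside that span. Add the class's median to a barrier at M06-2X/def2-TZVP: in eight of ten or more of these steps the sum lay within 0.5 kcal/mol of the barrier at ωB97M-V/def2-TZVP; on a next step of the class allow for as much. Tried on this step: 42.2 kcal/mol expected, 41.9 kcal/mol found at ωB97M-V/def2-TZVP: off by 0.3 kcal/mol, inside the allowance.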